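Note to self, this step: `c1(O[CH2:5]C(=O)O)cc2occ(c(=O)c2cc1)-c1ccc(cc1)O.O=C1[N:8]([O:6])C(c2c1cccc2)=O>>c1oc2c(c(=O)c1-c1ccc(cc1)O)ccc(O[CH:5]C(=O)O)c2.[N:8]1(C(=O)c2ccccc2C1=O)[OH:6]`.

The forecaster thought that the electrophilic phthalimide oxyl would go for H5 on C5. It reasoned that C5 would carry the new radical between an ether oxygen and an acid group, and that both should stabilise it. The forecaster argued that the aryl group on that oxygen would withdraw some lone pair density, so the stabilisation should be moderate. It expected the acid group to reduce slightly the hydridic character that an electrophilic oxyl prefers. The forecaster judged that C5-H5 should be weakened to roughly the strength of the oxygen-hydrogen bond formed, so the step should be close to thermoneutral. It expected some help from polar stabilisation of the transition state.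

For the free energy barrier, the forecaster reasoned that losing zero-point energy in the stretching mode would lower it, while a small entropic penalty would raise it. It judged that these would roughly cancel. The forecaster concluded that a step this balanced should have a nearly central transition state. It reasoned that H5 should sit slightly nearer O6, since oxygen-hydrogen bonds are intrinsically shorter than carbon-hydrogen bonds.

The drawing shows a hydrogen atom transfer to the phthalimide N-oxyl radical.

The source of both energies and geometries is OrbMol v2, a neural network potential. The potential approximates ωB97M-V with def2-TZVPD. A small network taught on like steps at the potential's target DFT level adjusted the electronic energies and left the geometries unchanged. The zero is the two partners' complex, with gas-phase free energy (Grimme's treatment of low modes, 1 atm and 298 K).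

Height of the step: the computation finds a 22.9 kcal/mol barrier. The blind forecast of 14.0 kcal/mol for the barrier lay 8.9 kcal/mol too low. One conformer and arrangement of the partners was followed, and a lower one may exist.

Now the bonds at H5: C5-H5 breaks and H5-O6 forms. For the carbon side I note C5-H5 of length 1.10 Å at the path's start, against C5-H5 measuring 1.34 Å at the transition state. The forecast of 1.30 Å for C5-H5 lay 0.04 Å too short.

The oxyl's own nitrogen and oxygen are worth a line, with an N8-O6 separation of 1.25 Å at the path's start, N8-O6 measuring 1.32 Å in the transition state and N8-O6 measuring 1.36 Å in the path's last minimum.

Turning to the oxygen side, the new bond shows H5-O6 measuring 0.98 Å in the path's last minimum, with H5-O6 of length 1.20 Å at the saddle point. The forecast of 1.22 Å for H5-O6 was 0.02 Å too long. A hydrogen bond that is not drawn joins the former H5 to a carbonyl oxygen (two bonds from C5) at the end. The correction enters the electronic energy only, and the thermal terms are the potential's own.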